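Which groups sit at the reacting atoms of `CCC/[C:3](=[N:8]\C)[N-:5][N+:1]#[C:2]c1ccccc1>>CCC[c:3]1[n:8](C)[c:2](-c2ccccc2)[n:1][n:5]1`? C2 carries a phenyl group and is triple-bonded to N1. N8 carries a methyl group and is double-bonded to C3, which in turn carries a propyl group.

The step drawn here, read from left to right, is a ring closure of an N-imidoyl nitrile imine to a 4H-1,2,4-triazole.

How are the two reacting ends linked in the reactant? A chain runs from C2 through N1, N5 and C3 to N8, and C2 and N8 are the two ends of that chain. The phenyl group holds the one ring in this molecule.

Where do the formal charges stand? N1 bears the positive charge and N5 the negative charge, on neighbouring atoms, and the molecule as a whole is neutral.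

Which bond is new? C2-N8 forms and joins the two ends of the chain. A five-membered ring closes, made up of C3, N8, C2, N1 and N5.

What happens to the other bonds of the chain? Written with localised bonds, the ring has a double bond at C2-N1 where the reactant has a triple bond. N5-C3 rises to a double bond, and C3-N8 drops to a single bond.

What does the product `CCC[c:3]1[n:5][n:1][c:2](-c2ccccc2)[n:8]1C` carry that is new? N8, with its methyl group, now stands in the ring, bonded to both C2 and C3, and the formal charges are gone.

The geometries come from B3LYP-D3(BJ)/def2-SVP; the barriers, electronic energies in the gas phase, count from the reactant at its lowest located minimum.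

4.7 kcal/mol at B3LYP-D3(BJ)/def2-SVP, 4.3 kcal/mol at B3LYP-D3(BJ)/def2-TZVP: this step's barrier moves by -0.4 kcal/mol between the two.

In its class 65 steps are computed alike, median move -0.2 kcal/mol; the middle eight tenths reach from -0.5 kcal/mol to +0.2 kcal/mol: this step lies inside that span.

The class's median move, -0.2 kcal/mol, is slight, and the allowance is what counts; take what B3LYP-D3(BJ)/def2-SVP gives for the barrier of a next step computed alike, add the class's median, and the result estimates the B3LYP-D3(BJ)/def2-TZVP barrier within an allowance of 0.4 kcal/mol: in eight of ten cases or more a counted step stayed within the allowance.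

With nothing added this step's barriers at B3LYP-D3(BJ)/def2-SVP and at B3LYP-D3(BJ)/def2-TZVP lie 0.4 kcal/mol apart; adding the median gives 4.5 kcal/mol and leaves 0.2 kcal/mol: within the allowance.

This step is not among the 65 steps counted.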